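The forecaster could see the drawn structures, the list of bonds that change, and the level and medium of the calculation; no energy, no length and no bond order was in view. The reaction is `C=[CH:9][C@H:3](C)[C:8](=[O:7])[NH:5]N>>C[CH:3]=[C:8]=[O:7].C=[CH:9][NH:5]N`. The reactant `C=[CH:9][C@H:3](C)[C:8](=[O:7])[NH:5]N` carries, on the stereogenic carbon C3, a methyl group, a vinyl group attached through C9, and the carbonyl carbon C8. C8 bears the oxygen O7 and the nitrogen N5, and N5 carries a hydrogen and an amino group. On the product side stand two molecules, `C[CH:3]=[C:8]=[O:7]` and `C=[CH:9][NH:5]N`. Setting the drawings side by side shows what must happen to the bonds. N5-C9 forms. C3-C9 breaks. N5-C8 breaks. C3-C8 rises to a double bond. The four atoms C3, C9, N5 and C8 make up the ring of reacting atoms at the saddle point.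

The forecaster reasoned that a thermal shift across four centres would have no favourable orbital overlap, so that the barrier should be very high. The forecaster argued that delocalisation of the nitrogen lone pair into the carbonyl group should strengthen the amide bond and add to the cost. It thought that the amino group on the nitrogen might help the new bond to form, but that the migrating vinyl carbon would pyramidalise reluctantly. The forecaster judged that the products should lie well above the reactant in energy. The forecaster inferred that the transition state should therefore look like the products. The breaking carbon-carbon bond was expected to be strongly stretched, and the new carbon-nitrogen bond was expected to be substantially formed though still long.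

The geometry of the saddle point comes next. The calculation gives N5-C9 at 1.61 Å and C3-C9 at 1.82 Å and N5-C8 at 1.57 Å at the transition state. How much bonding these distances carry is a matter of bond orders, and here bond orders are Wiberg bond orders in the IAO basis and charges are IAO charges, at B3LYP-D3(BJ)/def2-SVP on the data set's geometries. The calculation gives a bond order of 0.73 for N5-C9 at the transition state, beside a bond order of 0.63 for C3-C9 and a bond order of 0.76 for N5-C8. Of the two breaking bonds, the bond order of N5-C8 at the transition state, 0.76, is larger than that of C3-C9, 0.63. The bond that becomes the carbon-carbon double bond of `C[CH:3]=[C:8]=[O:7]` shows a bond order of 1.10 for C3-C8 at the transition state, and the carbonyl bond shows a bond order of 1.88 for C8-O7. Each bond order can be set against its values in the reactant and in the products. For the forming bond, N5-C9 stands at 64% of its change in bond order at the transition state. For the two breaking bonds, C3-C9 stands at 38% of its change in bond order, and N5-C8 stands at 36% of its change in bond order. In the comparison of these shares, at the transition state, N5-C9 is further along than C3-C9, and C3-C9 and N5-C8 are about equally far along at the transition state. Over the whole ring, on average the three forming and breaking bonds stand at 46% of their change in bond order at the transition state, and the calculation gives a synchronicity of 0.81 at the transition state. The charges in the ring are given as a charge of -0.24 e on C3 at the transition state and a charge of 0.43 e on C8.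

The energies remain. Throughout, energies are given in electronic energy at B3LYP-D3/TZVP in the gas phase, unless something else is named, and a barrier is counted from the reactant as the data set optimised it on its own. The energies are the RGD1 data set's own, at B3LYP-D3/TZVP; the set assigned the saddle point to this reaction with a trained classifier and reports no path followed from it at a DFT level; bond orders and charges are ours, at B3LYP-D3(BJ)/def2-SVP on the data set's geometries. For the forward direction the calculation gives a barrier of 88.0 kcal/mol in electronic energy at B3LYP-D3/TZVP in the gas phase (above the reactant as the data set optimised it on its own). For the two sides it gives a reaction energy of 41.6 kcal/mol in electronic energy at B3LYP-D3/TZVP in the gas phase (between the molecules of the two sides, each as the data set optimised it on its own). For the back reaction, in which `CC=C=O` and `C=CNN` combine, it gives a reverse barrier of 46.4 kcal/mol in electronic energy at B3LYP-D3/TZVP in the gas phase (above the separate products, each as the data set optimised it on its own).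

The verdicts can now be taken item by item. On the height of the saddle point: the blind forecast of 60.0 kcal/mol for the barrier in electronic energy at B3LYP-D3/TZVP in the gas phase (above the reactant as the data set optimised it on its own) came out 28.0 kcal/mol too low. On the new bond in the ring: the blind forecast of 1.95 Å for N5-C9 at the transition state came out 0.34 Å too long. On the carbon-carbon bond in the ring: the forecast of 2.15 Å for C3-C9 came out 0.33 Å too long. On the position of the saddle point between the two sides: the blind forecast that the transition state would be late does not hold: this is a central transition state.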